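I start with what is drawn. In `C[C:7]#[N+:2][CH2-:9]` a methyl group sits on C7, N2 carries the formal positive charge, and C9 is a methylene end with the formal negative charge. In `CC(C)/[CH:3]=[CH:5]/[N+](=O)[O-]` an isopropyl group sits on C3 and the nitro group sits on C5. Two bonds form: C7-C3 forms and C9-C5 forms. The product `CC1=NC[C@@H]([N+](=O)[O-])[C@@H]1C(C)C` is a five-membered ring.

What would one expect for the height of the climb? The forecaster reasoned that the ylide is very reactive and that its occupied orbital lies close to the empty orbital of the nitroalkene. It thought that the methylene end would pair by nature with the isopropyl-bearing carbon, so this regiochemistry should cost something extra, but that premise is probably mistaken, since the more nucleophilic end of such an ylide is usually the nitrile carbon, here C7. A low positive barrier was expected. The forecaster argued that an energetic dipole is consumed and that new sigma bonds replace two pi bonds and the charge separation. The reaction should therefore release a great deal of energy.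

Now I need a convention: energies are given in electronic energy at ωB97M-V/def2-TZVP//B3LYP-D3(BJ)/def2-SVP in the gas phase, unless something else is named, and a barrier is counted from the separated molecules. For the saddle point the calculation gives a barrier of -2.3 kcal/mol in electronic energy above the separated molecules at ωB97M-V/def2-TZVP//B3LYP-D3(BJ)/def2-SVP in the gas phase. On the climb: the blind forecast of 8.0 kcal/mol for the barrier in electronic energy above the separated molecules at ωB97M-V/def2-TZVP//B3LYP-D3(BJ)/def2-SVP in the gas phase came out 10.3 kcal/mol too high. Across the whole step I find a -79.6 kcal/mol reaction energy in electronic energy between the separate, relaxed molecules of the two sides at ωB97M-V/def2-TZVP//B3LYP-D3(BJ)/def2-SVP in the gas phase. The blind forecast of -52.0 kcal/mol for the reaction energy in electronic energy between the separate, relaxed molecules of the two sides at ωB97M-V/def2-TZVP//B3LYP-D3(BJ)/def2-SVP in the gas phase came out 27.6 kcal/mol too high.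

I go through the kinds of energy next. With vibrations at rest included, going from electronic energy to electronic energy with zero-point energy at B3LYP-D3(BJ)/def2-SVP in the gas phase raises the barrier, counted from the separated molecules, by 1.1 kcal/mol. Then the thermal terms: going from electronic energy to enthalpy at B3LYP-D3(BJ)/def2-SVP in the gas phase moves the barrier, counted from the separated molecules, by 0.7 kcal/mol, which counts as about the same. Next comes a barrier of 10.7 kcal/mol in free energy (harmonic, 1 atm) above the separated molecules at ωB97M-V/def2-TZVP//B3LYP-D3(BJ)/def2-SVP in the gas phase. Treating the soft vibrations differently yields a barrier of 11.7 kcal/mol in free energy (low modes after Grimme, 1 atm) above the separated molecules at ωB97M-V/def2-TZVP//B3LYP-D3(BJ)/def2-SVP in the gas phase. The standard state of a free energy for dissolved species fixes each species at unit molar concentration in place of unit pressure. With that state I arrive at a barrier of 8.9 kcal/mol in free energy (harmonic, 1 M) above the separated molecules at ωB97M-V/def2-TZVP//B3LYP-D3(BJ)/def2-SVP in the gas phase.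

Now other levels on the same geometries: keeping the structures of the saddle point and of the minima on both sides as B3LYP-D3(BJ)/def2-SVP gave them, the barrier in electronic energy above the separated molecules in the gas phase is -5.8 kcal/mol at B3LYP-D3(BJ)/def2-SVP, -4.4 kcal/mol at M06-2X/6-311+G(d,p), -1.4 kcal/mol at ωB97X-D/def2-TZVP and -2.3 kcal/mol at ωB97M-V/def2-TZVP. Against the geometry's own level, set against B3LYP-D3(BJ)/def2-SVP, M06-2X/6-311+G(d,p)//B3LYP-D3(BJ)/def2-SVP raises the barrier, counted from the separated molecules, by 1.5 kcal/mol, both in electronic energy in the gas phase. Likewise, set against B3LYP-D3(BJ)/def2-SVP, ωB97X-D/def2-TZVP//B3LYP-D3(BJ)/def2-SVP raises the barrier, counted from the separated molecules, by 4.4 kcal/mol, both in electronic energy in the gas phase.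

The media close the round. For acetonitrile, going from the gas phase to the SMD (solvation model based on density) continuum model of acetonitrile at B3LYP-D3(BJ)/def2-SVP, in electronic energy, moves the barrier, counted from the separated molecules, by 0.5 kcal/mol, which counts as about the same. For toluene, going from the gas phase to the SMD (solvation model based on density) continuum model of toluene at B3LYP-D3(BJ)/def2-SVP, in electronic energy, raises the barrier, counted from the separated molecules, by 1.1 kcal/mol.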